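Start from what sits on the reacting atoms. In `CC(=O)/[CH:6]=[CH:4]/[CH:8]=[CH2:7]` the four-carbon chain runs C6, C4, C8, C7; C6 carries the acetyl group and C7 is a plain methylene end. In `COC(=O)[CH:9]=[O:5]` the aldehyde carbon C9 is attached directly to the methyl ester group, and O5 is its carbonyl oxygen. Two new bonds are needed to reach `COC(=O)[C@@H:9]1[C@H:6](C(C)=O)[CH:4]=[CH:8][CH2:7][O:5]1`: C6-C9 forms and C7-O5 forms. That closes a ring of six atoms, so the acetyl group and the ester group end up on neighbouring ring carbons. Inside the chain, C6-C4 drops to a single bond, C8-C7 drops to a single bond, and C4-C8 rises to a double bond. C9-O5 drops to a single bond. The transition state is the endo one.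

What would one guess without numbers? The forecaster reasoned that both partners are short of electrons, so the pairing should be a mismatch. It reasoned that the acetyl group would have to give up its conjugation with the chain as C6 changes shape. On that reasoning the forecaster expected a barrier above that of a well-matched case. For the reaction energy the forecaster argued that trading two pi bonds for two sigma bonds should pay, but that the conjugation given up on both partners would take some of it back.

Convention for these notes: unless something else is named, an energy here is an electronic energy at ωB97M-V/def2-TZVP on geometries from B3LYP-D3(BJ)/def2-SVP in the gas phase, and a barrier is counted from the separated molecules. For this saddle point the calculation gives a barrier of 18.6 kcal/mol in electronic energy above the separated molecules at ωB97M-V/def2-TZVP//B3LYP-D3(BJ)/def2-SVP in the gas phase. On the height: the blind forecast of 25.0 kcal/mol for the barrier in electronic energy above the separated molecules at ωB97M-V/def2-TZVP//B3LYP-D3(BJ)/def2-SVP in the gas phase came out 6.4 kcal/mol too high. On the energy of the step: the blind forecast of -16.0 kcal/mol for the reaction energy in electronic energy between the separate, relaxed molecules of the two sides at ωB97M-V/def2-TZVP//B3LYP-D3(BJ)/def2-SVP in the gas phase came out 12.9 kcal/mol too high.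

Now the kinds of energy. Zero-point energy is the vibrational energy a molecule keeps even in its lowest vibrational state. According to the calculation, going from electronic energy to electronic energy with zero-point energy raises the barrier, counted from the separated molecules, by 2.3 kcal/mol. For the enthalpy, going from electronic energy to enthalpy raises the barrier, counted from the separated molecules, by 1.2 kcal/mol. The free energy is where the quoted number changes character: going from electronic energy to free energy (harmonic, 1 atm) raises the barrier, counted from the separated molecules, by 16.5 kcal/mol. With the other handling of the low modes, going from electronic energy to free energy (low modes after Grimme, 1 atm) raises the barrier, counted from the separated molecules, by 17.0 kcal/mol. Changing the standard state of the harmonic value, the calculation gives a barrier of 33.2 kcal/mol in free energy (harmonic, 1 M) above the separated molecules at ωB97M-V/def2-TZVP//B3LYP-D3(BJ)/def2-SVP in the gas phase.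

Next, same geometry and other levels: the same saddle point gives a barrier in electronic energy above the separated molecules in the gas phase of 12.6 kcal/mol at B3LYP-D3(BJ)/def2-SVP, 16.7 kcal/mol at M06-2X/6-311+G(d,p), 17.9 kcal/mol at M06-2X/def2-TZVP, 16.6 kcal/mol at ωB97X-D/def2-SVP and 18.6 kcal/mol at ωB97M-V/def2-TZVP. Against the geometry's own level, going from B3LYP-D3(BJ)/def2-SVP to M06-2X/def2-TZVP//B3LYP-D3(BJ)/def2-SVP, in electronic energy in the gas phase, raises the barrier by 5.3 kcal/mol.

Solvent models last. For acetonitrile, going from the gas phase to the SMD (solvation model based on density) continuum model of acetonitrile at B3LYP-D3(BJ)/def2-SVP, in electronic energy, moves the barrier by 0.3 kcal/mol, which counts as about the same. For toluene, going from the gas phase to the SMD (solvation model based on density) continuum model of toluene at B3LYP-D3(BJ)/def2-SVP, in electronic energy, moves the barrier by 0.9 kcal/mol, which counts as about the same.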